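I begin with the drawing: `FC(F)(F)c1ccc(cc1)CC[C@H]1c2n(c(CC3CC3)n[c:9]2[Cl:6])CCN1[C@H](c1ccccc1)C(=O)NC.C[NH:1]C>>n1c(CC2CC2)n2c([C@@H](N(CC2)[C@@H](C(NC)=O)c2ccccc2)CCc2ccc(cc2)C(F)(F)F)[c:9]1[NH+:1](C)C.[Cl-:6]`. The substrate has a five-membered ring with two nitrogens, fused to a six-membered ring. C9 belongs to the ring with two nitrogens, and Cl6 sits on it. One neighbour of C9 is a ring nitrogen, whose other carbon neighbour in the ring bears a cyclopropylmethyl group. The other neighbour of C9 is a fusion carbon. That carbon is bonded to a ring carbon carrying a two-carbon chain, which ends in a benzene ring with a trifluoromethyl group. N1 of the dimethylamine carries two methyl groups and one hydrogen. On the right of the arrow, C9-N1 is a new bond and C9-Cl6 is lost. N1 keeps its hydrogen and bears a positive formal charge, and chloride stands as the second product.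

What happens here is an attack of a neutral amine on a chlorine-bearing heteroaryl carbon.

I have questions now. How high is the barrier of this step? What happens to that number in another kind of energy? Where does the count begin? What lies on the product side?

One thing comes before any number: values are gas-phase electronic energy, measured from the separate molecules, unless said otherwise. Both geometries and energies were produced by the neural network potential OrbMol v2.

The calculation gives this step a barrier of 34.9 kcal/mol, in electronic energy, above the isolated molecules. The path was followed from a single starting conformer.

Now I turn to free energy. Grimme's treatment of low modes gives each vibration an entropy between that of a harmonic oscillator and that of a free rotor, closer to the rotor the softer the vibration, and it leaves zero-point energy and enthalpy harmonic. With that treatment the same saddle point has a barrier of 48.9 kcal/mol, in free energy (1 atm, 298 K, Grimme's treatment of low modes), above the separate molecules. Free energy instead of electronic energy raises the barrier from the isolated molecules by 14.0 kcal/mol.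

Next I take the zero. Two partners offer two of them. Back in electronic energy, the saddle point has a barrier of 39.6 kcal/mol, in electronic energy, above the complex of the two partners. The electronic barrier is 4.7 kcal/mol higher from the complex of both partners than from the isolated molecules. The free-energy count on that zero comes out as a barrier of 41.8 kcal/mol, in free energy, above the two partners' complex.

Now the product side. The step has a -25.0 kcal/mol reaction energy, in electronic energy, between the two end minima, where the products lie together as an ion pair (a count that starts at the reactant complex). The potential was built to copy ωB97M-V with def2-TZVPD. To agree with DFT on like steps, the energy of the saddle point was lowered by three tenths of a kcal/mol.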